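`C/[CH:7]=[CH:9]\[C:4](=O)[CH:2]=O`

A: Four atoms make the ring in which the bonds change: C2, C4, C9 and C7. The reaction as drawn is `C/[CH:7]=[CH:9]\[C:4](=O)[CH:2]=O>>C[CH:7]([CH:2]=O)[CH:9]=[C:4]=O`.

B: Read the reactant off for me, atom by atom.

A: In `C/[CH:7]=[CH:9]\[C:4](=O)[CH:2]=O` a methyl group stands on C7, and C7 is doubly bonded to C9. C9 is joined to C4, the ketone carbon, and C4 is joined to C2, the aldehyde carbon. The two carbonyl groups are neighbours, with C4-C2 as the single bond between them.

B: Now the other side of the arrow, the same way.

A: In `C[CH:7]([CH:2]=O)[CH:9]=[C:4]=O` C2 is bonded to C7, which still carries its methyl group and its hydrogen. C2 keeps its hydrogen and its oxygen, so the aldehyde group stays whole and has changed its carbon partner. C9 is doubly bonded to C4, and C4 keeps its oxygen: the chain ends in a ketene.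

B: Then name the changes bond by bond.

A: C2-C7 forms and C4-C2 breaks. C4-C9 rises to a double bond and C9-C7 drops to a single bond. The new bond closes the ring of four: C2 to C4, C4 to C9, C9 to C7, C7 back to C2. The aldehyde group moves from C4 to C7 in the same step.

B: How do we count energies and bonds along the way?

A: Barriers are counted from the minimum at the reactant end of the path; unless something else is named they are given in electronic energy, in the gas phase, at B3LYP-D3(BJ)/def2-SVP. The bond orders are of Wiberg's kind, in the IAO basis. The path has a single stage.

B: Then watch C2 with C7, and C4 with C2.

A: At 24% of the stretch of the path in which the bonds change the electronic energy at B3LYP-D3(BJ)/def2-SVP in the gas phase is 53.6 kcal/mol above the minimum at the reactant end of the path, with C2-C7 at 2.32 Å (bond order 0.07), C4-C2 at 1.78 Å (0.76).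

B: Where does the transition state lie?

A: The transition state lies at 45% of the stretch of the path in which the bonds change.

B: How much of the change in bond order stands at that point?

A: The two forming and breaking bonds have made 45% of their change in bond order at the transition state, on average: by that measure (under 40% early, over 60% late) it is central; where it lies on the way, in per cent of the stretch, is another measure.

B: And how high is the pass?

A: The calculation gives a barrier in electronic energy above the minimum at the reactant end of the path at B3LYP-D3(BJ)/def2-SVP in the gas phase that comes to 74.2 kcal/mol. Beside it stands a barrier in electronic energy above the minimum at the reactant end of the path at ωB97M-V/def2-TZVP//B3LYP-D3(BJ)/def2-SVP in the gas phase that comes to 76.8 kcal/mol.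

B: Stay with C2-C7 and C4-C2 on the other side of the pass.

A: At 75% of the stretch of the path in which the bonds change the electronic energy at B3LYP-D3(BJ)/def2-SVP in the gas phase is 41.2 kcal/mol above the minimum at the reactant end of the path, with C2-C7 at 1.91 Å (bond order 0.76), C4-C2 at 2.25 Å (0.07). The point at 75% of that stretch is not the path's end: its energy stands 44.4 kcal/mol above the minimum at the product end of the path. The whole step has a reaction energy in electronic energy between the minima at the two ends of the path at B3LYP-D3(BJ)/def2-SVP in the gas phase that comes to -3.2 kcal/mol.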